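`C/[N:3]=[N+:5](\C)[N-:7]C1CC1.C[CH:9]=[CH2:2]`

What does the barrier of this step come to, and how does the number depend on the kind of energy and the level of theory?

N3 and N5 each carry a methyl group, N7 carries a cyclopropyl group, C9 carries a methyl group, and C2 is a methylene end. N5 bears the positive formal charge and N7 the negative one. The reaction as drawn is `C/[N:3]=[N+:5](\C)[N-:7]C1CC1.C[CH:9]=[CH2:2]>>C[N:3]1[N:5](C)[N:7](C2CC2)[CH2:2][C@@H:9]1C`.

The step drawn here, read from left to right, is a 1,3-dipolar cycloaddition of an azimine to an alkene.

N3-C9 and N7-C2 are the new bonds, and C9-C2 and N3-N5 each drop to a single bond. The product holds a saturated ring of five atoms: N3, N5, N7, C2 and C9. The transition state is exo.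

The forecaster reasoned that the barrier would rest on the distortion needed to bend the dipole and pyramidalize the alkene, plus the orbital match. The forecaster thought that propene would offer no strong polar pull. It reasoned that the intrinsic reactivity of the all-nitrogen dipole would carry the step. It expected a barrier beneath that of an azide on a simple alkene and above that of the most reactive dipoles. The forecaster reasoned that two new carbon-nitrogen bonds would more than pay for the two pi bonds consumed. It expected lone-pair repulsion among the three adjacent nitrogens and the ring itself to temper that gain. It guessed that the step would still release energy.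

Energies need a convention: unless something else is named, an energy here is an electronic energy at ωB97M-V/def2-TZVP on geometries from B3LYP-D3(BJ)/def2-SVP in the gas phase and a barrier is counted from the separated molecules. On that footing the calculation finds a barrier that comes to 10.1 kcal/mol above the separated molecules, in electronic energy at ωB97M-V/def2-TZVP//B3LYP-D3(BJ)/def2-SVP in the gas phase. The blind forecast of 19.0 kcal/mol for the barrier in electronic energy above the separated molecules at ωB97M-V/def2-TZVP//B3LYP-D3(BJ)/def2-SVP in the gas phase turned out 8.9 kcal/mol too high.

The kind of energy comes next. Zero-point energy is the vibrational energy that a molecule keeps even in its lowest quantum state. With this term the step has a barrier that comes to 11.9 kcal/mol above the separated molecules, in electronic energy with zero-point energy at ωB97M-V/def2-TZVP//B3LYP-D3(BJ)/def2-SVP in the gas phase. Enthalpy yields a barrier that comes to 11.0 kcal/mol above the separated molecules, in enthalpy at ωB97M-V/def2-TZVP//B3LYP-D3(BJ)/def2-SVP in the gas phase. Passing to free energy, the step shows a barrier that comes to 25.0 kcal/mol above the separated molecules, in free energy (harmonic, 1 atm) at ωB97M-V/def2-TZVP//B3LYP-D3(BJ)/def2-SVP in the gas phase. The treatment of the low modes leads to a barrier that comes to 25.1 kcal/mol above the separated molecules, in free energy (low modes after Grimme, 1 atm) at ωB97M-V/def2-TZVP//B3LYP-D3(BJ)/def2-SVP in the gas phase. The standard state enters with a barrier that comes to 23.1 kcal/mol above the separated molecules, in free energy (harmonic, 1 M) at ωB97M-V/def2-TZVP//B3LYP-D3(BJ)/def2-SVP in the gas phase. Its low-mode counterpart is a barrier that comes to 23.2 kcal/mol above the separated molecules, in free energy (low modes after Grimme, 1 M) at ωB97M-V/def2-TZVP//B3LYP-D3(BJ)/def2-SVP in the gas phase.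

Now for the level of theory. Here on the geometries optimised at B3LYP-D3(BJ)/def2-SVP, the saddle point's and those of the minima on both sides, the barrier in electronic energy above the separated molecules in the gas phase comes to 5.1 kcal/mol at B3LYP-D3(BJ)/def2-SVP, 5.1 kcal/mol at B3LYP-D3(BJ)/6-31G(d), 7.4 kcal/mol at ωB97X-D/def2-SVP, 11.9 kcal/mol at ωB97X-D/def2-TZVP and 10.1 kcal/mol at ωB97M-V/def2-TZVP. A change of basis set alone makes the opening comparison: from B3LYP-D3(BJ)/def2-SVP to B3LYP-D3(BJ)/6-31G(d)//B3LYP-D3(BJ)/def2-SVP the barrier, counted from the separated molecules, moves by 0.0 kcal/mol: the two values count as about the same; both barriers are in electronic energy in the gas phase. Two other comparisons complete the set. With B3LYP-D3(BJ)/def2-SVP as the reference, ωB97X-D/def2-SVP//B3LYP-D3(BJ)/def2-SVP gives a barrier, counted from the separated molecules, that is 2.3 kcal/mol higher, in electronic energy in the gas phase. With B3LYP-D3(BJ)/def2-SVP as the reference, ωB97X-D/def2-TZVP//B3LYP-D3(BJ)/def2-SVP gives a barrier, counted from the separated molecules, that is 6.8 kcal/mol higher, in electronic energy in the gas phase.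

Where does the step lead? The path ends with a reaction energy that comes to -29.1 kcal/mol between the minima at the two ends of the path, in electronic energy at B3LYP-D3(BJ)/def2-SVP in the gas phase. The same minima carry a reaction energy that comes to -34.7 kcal/mol between the minima at the two ends of the path, in electronic energy at ωB97M-V/def2-TZVP//B3LYP-D3(BJ)/def2-SVP in the gas phase. The two sides as separate molecules have a reaction energy that comes to -50.2 kcal/mol between the separate, relaxed molecules of the two sides, in electronic energy at ωB97M-V/def2-TZVP//B3LYP-D3(BJ)/def2-SVP in the gas phase. The blind forecast of -31.0 kcal/mol for the reaction energy in electronic energy between the separate, relaxed molecules of the two sides at ωB97M-V/def2-TZVP//B3LYP-D3(BJ)/def2-SVP in the gas phase turned out 19.2 kcal/mol too high.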